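How high is the barrier in the step drawn below? The reaction, with its reacting atoms labelled, is `CC(C)CCn1c(c(C2=NS(=O)(c3cc(ccc3N2)NS(C)(=O)=O)=O)c(O)c(c1)[CH:2]=[CH2:7])=O.C[CH:1]C>>c1(c(c([CH:2][CH2:7][CH:1](C)C)cn(c1=O)CCC(C)C)O)C1=NS(=O)(c2c(ccc(NS(C)(=O)=O)c2)N1)=O`.

Which bonds change between the two sides? One bond forms, C7-C1, and none is drawn as breaking. The C7-C2 double bond turns into a single bond. In the isopropyl radical the unpaired electron stands on C1; in the product it stands on C2.

What happens here is an addition of a carbon radical to the methylene carbon of a vinyl arene.

Which groups sit on or next to the reacting atoms? C1 carries two methyl groups. C7 carries two hydrogens, and its one carbon neighbour in the substrate is C2. C2 carries one hydrogen and is bonded to a ring carbon. That ring has six atoms, one of them a nitrogen bearing a branched chain of five carbons. The ring carbon beside the vinyl group holds a hydroxyl group, the next one holds a fused unit of two rings with a sulfonyl group, and the one after that bears a carbonyl oxygen.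

How close does C1 come to C7 at the saddle point, and how much has the double bond stretched there? The computed structure shows a C7-C1 distance of 2.31 Å at the saddle and a C7-C2 distance of 1.35 Å in the transition state. Set beside it, the reactant has C7-C2 of length 1.33 Å at the reactant end. The product has C7-C2 at 1.49 Å at the end of the path, along with C7-C1 at 1.54 Å at the product end.

How high, then, is the barrier? From here on, barriers count from the separated molecules, as gas-phase electronic energy. The energies and structures were taken from the neural network potential OrbMol v2. In the calculation, the substrate and the isopropyl radical face a barrier of 2.4 kcal/mol. The barrier belongs to one initial conformer.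

Where does the step finish? The drawn step comes out with a reaction energy of -32.8 kcal/mol, between the separated, relaxed molecules of the two sides. The potential imitates ωB97M-V/def2-TZVPD. A shift fitted to DFT on similar steps raised the energy of the separated reactants by four tenths of a kcal/mol.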